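In `CCC(=O)[C:1](=[CH2:2])[C:5](C(=O)OC)=[N+:6]=[N-:7]>>CCC(=O)[C:1]1=[C:5](C(=O)OC)[N:6]=[N:7][CH2:2]1`, the diazo carbon C5 bears a methyl ester group, and its neighbour C1 bears a propanoyl group and is double-bonded to the methylene end C2. N6 and N7 complete the diazo unit, with N7 at its terminus. The product as drawn holds a five-membered ring. C2-N7 forms as the one new bond, C1-C5 rises to a double bond, and C2-C1 and C5-N6 each drop to a single bond.

The step drawn here, read from left to right, is a 1,5-electrocyclisation of a vinyldiazo compound to a 3H-pyrazole.

The forecaster reasoned that the ester on C5 would stabilise the diazo reactant and push the barrier up. It thought that the propanoyl group on C1 would help the terminal nitrogen add to C2, but that this group would have to twist out of conjugation in the transition state. For the overall energy, the forecaster expected a downhill exchange of a weak diazo pi system for a new carbon-nitrogen sigma bond and a conjugated ring. It expected the loss of the ester stabilisation and the saturated ring carbon to temper that exchange.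

For the figures that come next, barriers are counted from the reactant at its lowest located minimum; unless something else is named they are given in electronic energy, in the gas phase, at ωB97M-V/def2-TZVP//B3LYP-D3(BJ)/def2-SVP. The calculation arrives at a 30.7 kcal/mol barrier in electronic energy above the reactant at its lowest located minimum at ωB97M-V/def2-TZVP//B3LYP-D3(BJ)/def2-SVP in the gas phase. On the height of this climb, the blind forecast of 23.0 kcal/mol for the barrier in electronic energy above the reactant at its lowest located minimum at ωB97M-V/def2-TZVP//B3LYP-D3(BJ)/def2-SVP in the gas phase lies 7.7 kcal/mol under the calculated value.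

The same structures can then be taken through other methods. With the saddle point and the minima on both sides kept as optimised at B3LYP-D3(BJ)/def2-SVP, the barrier in electronic energy above the reactant at its lowest located minimum in the gas phase comes to 31.4 kcal/mol at B3LYP-D3(BJ)/def2-SVP, 29.5 kcal/mol at PBE0-D3(BJ)/def2-TZVP, 32.6 kcal/mol at ωB97X-D/def2-SVP and 30.7 kcal/mol at ωB97M-V/def2-TZVP. Two comparisons start from the method of the geometry. In one, going from B3LYP-D3(BJ)/def2-SVP to PBE0-D3(BJ)/def2-TZVP//B3LYP-D3(BJ)/def2-SVP, in electronic energy in the gas phase, lowers the barrier, counted from the reactant at its lowest located minimum, by 1.9 kcal/mol. In the other, going from B3LYP-D3(BJ)/def2-SVP to ωB97X-D/def2-SVP//B3LYP-D3(BJ)/def2-SVP, in electronic energy in the gas phase, raises the barrier, counted from the reactant at its lowest located minimum, by 1.2 kcal/mol.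

The step leads on to the ring. It closes with a -8.0 kcal/mol reaction energy in electronic energy between the minima at the two ends of the path at ωB97M-V/def2-TZVP//B3LYP-D3(BJ)/def2-SVP in the gas phase. The path also carries a -2.1 kcal/mol reaction energy in electronic energy between the minima at the two ends of the path at B3LYP-D3(BJ)/def2-SVP in the gas phase. The separate molecules show a -5.9 kcal/mol reaction energy in electronic energy between the separate, relaxed molecules of the two sides at ωB97M-V/def2-TZVP//B3LYP-D3(BJ)/def2-SVP in the gas phase. The blind forecast of -14.0 kcal/mol for the reaction energy in electronic energy between the separate, relaxed molecules of the two sides at ωB97M-V/def2-TZVP//B3LYP-D3(BJ)/def2-SVP in the gas phase lies 8.1 kcal/mol under the calculated value.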